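Let us put the step on the board: `[CH2:1]=[CH:3][CH:2]=[O:4].CCO[CH:5]=[C:9](C)C>>CCO[C@H:5]1[O:4][CH:2]=[CH:3][CH2:1][C:9]1(C)C`. C5 carries the ethoxy group and one hydrogen, and its neighbour C9 carries two methyl groups. On the other molecule, C2 is the carbonyl carbon with O4 on it, C3 stands next to C2, and C1 is a bare methylene end. We see two bonds form, C1-C9 and O4-C5. Reading the drawn product, C3-C2 rises to a double bond, C1-C3 drops to a single bond, C2-O4 drops to a single bond and C9-C5 drops to a single bond. The product is a six-membered ring that holds O4.

As drawn, from left to right, this step is a hetero-Diels-Alder reaction of a heterodiene with an alkene.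

What should we anticipate from these structures alone? The forecaster reasoned that the carbonyl partner was electron-poor and that the ethoxy partner was electron-rich. Such a matched pair should ease the climb. The two methyl groups on C9 should push the barrier up somewhat. The forecaster reasoned that trading two pi bonds for two sigma bonds would release energy. The double bond left in the ring should pay some of that back, and so should the new quaternary carbon and the lost conjugation.

Now we fix our convention: what follows is electronic energy at ωB97M-V/def2-TZVP on geometries from B3LYP-D3(BJ)/def2-SVP in the gas phase, with each barrier counted from the separated molecules, wherever nothing else is named. Over the saddle point the calculation finds a 16.6 kcal/mol barrier at ωB97M-V/def2-TZVP//B3LYP-D3(BJ)/def2-SVP in the gas phase, in electronic energy, above the separated molecules. As to the height of that saddle point, the blind forecast of 22.0 kcal/mol for the barrier in electronic energy above the separated molecules at ωB97M-V/def2-TZVP//B3LYP-D3(BJ)/def2-SVP in the gas phase turned out 5.4 kcal/mol too high.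

Let us walk through the kinds of energy. With zero-point energy included, we write down a 19.1 kcal/mol barrier at ωB97M-V/def2-TZVP//B3LYP-D3(BJ)/def2-SVP in the gas phase, in electronic energy with zero-point energy, above the separated molecules. The enthalpy of activation is the difference in heat content between the saddle point and the starting point, each with its zero-point and thermal energy added. For that quantity the board carries an 18.0 kcal/mol barrier at ωB97M-V/def2-TZVP//B3LYP-D3(BJ)/def2-SVP in the gas phase, in enthalpy, above the separated molecules. Next stands a 32.9 kcal/mol barrier at ωB97M-V/def2-TZVP//B3LYP-D3(BJ)/def2-SVP in the gas phase, in free energy (harmonic, 1 atm), above the separated molecules. Turning to the low modes, we have a 32.9 kcal/mol barrier at ωB97M-V/def2-TZVP//B3LYP-D3(BJ)/def2-SVP in the gas phase, in free energy (low modes after Grimme, 1 atm), above the separated molecules. The standard state comes next, and we note a 31.0 kcal/mol barrier at ωB97M-V/def2-TZVP//B3LYP-D3(BJ)/def2-SVP in the gas phase, in free energy (harmonic, 1 M), above the separated molecules. That standard state with the low-mode treatment carries a 31.0 kcal/mol barrier at ωB97M-V/def2-TZVP//B3LYP-D3(BJ)/def2-SVP in the gas phase, in free energy (low modes after Grimme, 1 M), above the separated molecules.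

Now we move our zero to the complex of the two partners, and the board shows a 20.2 kcal/mol barrier at ωB97M-V/def2-TZVP//B3LYP-D3(BJ)/def2-SVP in the gas phase, in electronic energy, above the complex of the two partners. From that same zero we also write a 24.9 kcal/mol barrier at ωB97M-V/def2-TZVP//B3LYP-D3(BJ)/def2-SVP in the gas phase, in free energy (harmonic, 1 atm), above the complex of the two partners.

Where does the step lead? We note a reaction energy of -32.4 kcal/mol at ωB97M-V/def2-TZVP//B3LYP-D3(BJ)/def2-SVP in the gas phase, in electronic energy, between the minima at the two ends of the path. We add a reaction energy of -28.4 kcal/mol at B3LYP-D3(BJ)/def2-SVP in the gas phase, in electronic energy, between the minima at the two ends of the path. We also have a reaction energy of -37.1 kcal/mol at ωB97M-V/def2-TZVP//B3LYP-D3(BJ)/def2-SVP in the gas phase, in electronic energy, between the separate, relaxed molecules of the two sides. On the energy of the whole step, the blind forecast of -18.0 kcal/mol for the reaction energy in electronic energy between the separate, relaxed molecules of the two sides at ωB97M-V/def2-TZVP//B3LYP-D3(BJ)/def2-SVP in the gas phase turned out 19.1 kcal/mol too high.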